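Start with what is drawn. The reactant `C[NH:2]C[N:9]=[O:7]` is a short chain. N2 is an amine nitrogen that bears a methyl group, the hydrogen H2 and a methylene carbon. That same methylene carbon carries the nitroso group, with N9 doubly bonded to the terminal oxygen O7. In the product `C[N:2]1C[N:9]1[OH:7]` the two nitrogens and the methylene carbon make up a ring of three atoms, the methyl group still sits on N2, and N9 bears a hydroxyl group.

Comparing the two drawings gives the list of changes. N2-N9 forms. O7-H2 forms. N2-H2 breaks. N9-O7 drops to a single bond. The reacting atoms N2, N9, O7 and H2 form a ring of four atoms at the transition state.

What would a chemist guess from these drawings alone? A forecaster who saw only the structures expected a high barrier. The forecaster reasoned that closing so small a ring would be costly and that moving a hydrogen across four atoms would force it through a poorly aligned arrangement. It thought the nucleophilic amine and the electrophilic nitroso nitrogen would help, but it thought they would not remove either cost. The forecaster expected the product to lie above the reactant and therefore expected the transition state to look like the product. On the sequence, the forecaster argued that the lone pair on the amine could start bonding to the nitroso nitrogen with no bond having to break, so that this should be the opening move. The forecaster held that the oxygen would come within reach of the hydrogen only once the two nitrogens were close. It pictured a single transition state but a path in two recognizable stages, ring closure and then hydrogen shift.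

Now the path itself, from the reactant end. Two conventions apply throughout: energies are given in electronic energy at B3LYP-D3(BJ)/def2-SVP in the gas phase, unless something else is named, and a barrier is counted from the minimum at the reactant end of the path. Also, charges are IAO charges and bond orders are Wiberg bond orders in the IAO basis.

The place to look at the start is the gap between the two nitrogens, and how distant O7 is from H2. The calculation gives that at 3% of the stretch of the path in which the bonds change the electronic energy at B3LYP-D3(BJ)/def2-SVP in the gas phase is 12.8 kcal/mol above the minimum at the reactant end of the path, with N2-N9 at 2.08 Å (bond order 0.18), O7-H2 at 2.26 Å (0.01), N2-H2 at 1.01 Å (0.89).

Next, look at the hydrogen near the top of the path, where it sits between its old partner N2 and its new partner O7. The calculation gives that at 73% of that stretch the energy is 58.4 kcal/mol, with N2-N9 at 1.63 Å (bond order 0.81), O7-H2 at 1.31 Å (0.41), N2-H2 at 1.27 Å (0.48).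

Where is the top? The calculation places it so that the transition state lies at 72% of the stretch of the path in which the bonds change. On its character: the blind forecast that the transition state would be late does not hold: judged by how far the bond changes have come, the transition state is central.

Do the bonds change one by one? For the ring bond, the calculation finds that N2-N9 reaches half of its change at 53% of the stretch of the path in which the bonds change. For the bond that holds the hydrogen to nitrogen, N2-H2 reaches half of its change at 74% of that stretch. On the sequence: the blind forecast that N2-N9 would change before N2-H2 along the path holds: along the path N2-N9 changes before N2-H2. On the shape of the path: the forecast that the path would run in two stages does not hold: the path has a single stage.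

How high is the climb? The calculation gives a barrier of 58.8 kcal/mol in electronic energy above the minimum at the reactant end of the path at B3LYP-D3(BJ)/def2-SVP in the gas phase. On the same geometries, a second method gives a barrier of 57.9 kcal/mol in electronic energy above the minimum at the reactant end of the path at ωB97M-V/def2-TZVP//B3LYP-D3(BJ)/def2-SVP in the gas phase. On the height: the blind forecast of 45.0 kcal/mol for the barrier in electronic energy above the minimum at the reactant end of the path at B3LYP-D3(BJ)/def2-SVP in the gas phase came out 13.8 kcal/mol too low.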